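I begin with what is drawn. The ethyl member is `CC[C:1]([CH:3]=[CH2:9])=[CH2:6].CC/[CH:5]=[N:7]/C>>CC[C:1]1=[CH:3][CH2:9][N:7](C)[C@H:5](CC)[CH2:6]1`. The bromo member has the same imine, `CC/C=N/C`, and its diene is `[CH2:9]=[CH:3][C:1](=[CH2:6])Br`. The one change is the group on C1: ethyl in one member, bromine in the other.

Where does that group sit? C1 is bonded to C3 and C6. The two bonds that form are C6-C5 and C9-N7. C1 takes neither of them, but C6 does, and C6 is its neighbour. I commit to that: the change stands next to a reacting atom, not on one. C5 carries an ethyl group and N7 a methyl group, and these stay the same in both members.

The products close a ring of six atoms: `CC[C:1]1=[CH:3][CH2:9][N:7](C)[C@H:5](CC)[CH2:6]1` and `CC[C@@H:5]1[CH2:6][C:1](Br)=[CH:3][CH2:9][N:7]1C`. C1-C3 rises to a double bond. C6-C1 and C3-C9 each drop to a single bond, and C5-N7 drops to a single bond too.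

Now the forecast from the structures alone. The forecaster reasoned that the neutral imine was a weak partner. It reasoned that the step would hang on the ease with which the diene could give up electron density to the imine. An ethyl group on C1 should be a mild donor and should increase density at C6. Bromine could push in some density through its lone pairs, but the forecaster thought its inductive pull would be the stronger effect at the adjacent carbons. That pull should take density from C6, where the bond to C5 would have to form. The forecaster concluded that the ethyl member would have the lower barrier, and it guessed a size for the gap.

The level is ωB97M-V/def2-TZVP//B3LYP-D3(BJ)/def2-SVP in the gas phase, the energies are given in electronic energy and a barrier is counted from the separated molecules, unless something else is named. On the order of the two members, the blind forecast that the ethyl member would have the lower barrier does not hold: the barrier in electronic energy above the separated molecules at ωB97M-V/def2-TZVP//B3LYP-D3(BJ)/def2-SVP in the gas phase for the ethyl member, 24.8 kcal/mol, is higher than that for the bromo member, 22.7 kcal/mol. The blind forecast of 1.5 kcal/mol for the gap by which the ethyl member would lie below the other, both barriers taken in electronic energy above the separated molecules at ωB97M-V/def2-TZVP//B3LYP-D3(BJ)/def2-SVP in the gas phase, came out 3.6 kcal/mol too large. I note that the barrier in electronic energy above the separated molecules at ωB97M-V/def2-TZVP//B3LYP-D3(BJ)/def2-SVP in the gas phase of the ethyl member lies 2.1 kcal/mol above that of the bromo member.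

What do I look at now? The two transition states, one bond at a time. Both are exo, and in both the reacting atoms form a ring of six atoms. By bond order is meant the Wiberg bond order in the IAO basis, by charge the IAO charge, at B3LYP-D3(BJ)/def2-SVP.

I start with C6-C5, the new bond at the neighbour of C1. The share of its change in bond order that C6-C5 has made at the transition state of the bromo member, 25%, is smaller than that at the transition state of the ethyl member, 32%. Then comes C9-N7, at the far end of the diene. The two members are about the same in the share of its change in bond order that C9-N7 has made, the charge on C6, the charge on C9 and the charge on C5, all at the transition state. Within the bromo member, C9-N7 is further along than C6-C5 at the transition state of the bromo member. For the place of the saddle point on the path, the transition state is early in both members.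

That leaves the nitrogen. The charge on N7 at the transition state of the ethyl member, -0.23 e, is more negative than that at the transition state of the bromo member, -0.20 e.

Where does the step end? The reaction energy in electronic energy between the separate, relaxed molecules of the two sides at ωB97M-V/def2-TZVP//B3LYP-D3(BJ)/def2-SVP in the gas phase for the bromo member, -34.0 kcal/mol, is lower than that for the ethyl member, -32.6 kcal/mol.

One pair of barriers remains, from the geometry's own method: the barrier in electronic energy above the separated molecules at B3LYP-D3(BJ)/def2-SVP in the gas phase for the ethyl member, 19.1 kcal/mol, is higher than that for the bromo member, 16.9 kcal/mol.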